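First thought of the forecaster on seeing `[H]/[N:4]=[C:5](\N)[CH:8](N)[C:3](=O)O` next to `N/[C:5]([NH:4][C:3](=O)O)=[CH:8]/N`: the forecaster pictured a shift of the carboxyl group, with its carbon held to both its old and its new neighbour in a small cyclic arrangement. Before going on with that reasoning, I write down what the drawings themselves say, for my own later use.

In the reactant the carboxyl carbon C3 hangs on C8, and C8 is bonded to the amidine carbon C5, which carries a double bond to N4. In the product C3 is attached to N4. So C3-N4 forms and C8-C3 breaks. In the drawings C8-C5 rises to a double bond and C5-N4 drops to a single bond. The reacting atoms C3, N4, C5 and C8 make a ring of four atoms at the transition state. Nothing departs; the product side is one molecule.

Now the reasoning of the forecaster. The forecaster argued that a carbon bound to two centres at once in a bent arrangement should be costly. It reasoned that the nitrogen lone pair would be poorly placed to support such a bridge. The forecaster thought that the two amino groups would help somewhat, and that the carboxyl group should be a tolerable migrating group since its carbonyl could take up charge. The forecaster concluded that the barrier would still be high. For the geometry, the forecaster expected the breaking bond to be stretched beyond a normal single bond, and it expected the forming bond to be somewhat shorter than that. The forecaster reasoned that the two partial bonds would be about equally extended, so that the transition state should be central.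

Next, the calculation, geometry before energies. The saddle point shows lengths of 1.60 Å for C3-N4 and 2.08 Å for C8-C3 at the transition state. A note on definitions: the charges are IAO charges and the bond orders are of Wiberg's kind, in the IAO basis, at B3LYP-D3(BJ)/def2-SVP on the data set's geometries. For the two bonds of the shift the calculation gives a C3-N4 bond order of 0.70 at the transition state and a C8-C3 bond order of 0.42. For the two bonds of the amidine unit it gives a C8-C5 bond order of 1.08 and a C5-N4 bond order of 1.47. On how far each has come: C3-N4 stands at 67% of its change in bond order, and C8-C3 stands at 54% of its change in bond order. As a mean: on average the two forming and breaking bonds stand at 61% of their change in bond order. The calculation also gives a synchronicity of 0.89 at the transition state. The charges in the four-membered ring show C3 with a charge of 0.55 e at the transition state, C8 with a charge of -0.28 e and N4 with a charge of -0.33 e.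

Now the question of how high the saddle point stands. Convention for these notes: unless something else is named, an energy here is an electronic energy at B3LYP-D3/TZVP in the gas phase, and a barrier is counted from the reactant as the data set optimised it on its own. The energies are the RGD1 data set's own, at B3LYP-D3/TZVP; the set assigned the saddle point to this reaction with a trained classifier and reports no path followed from it at a DFT level; bond orders and charges are ours, at B3LYP-D3(BJ)/def2-SVP on the data set's geometries. The calculation gives a barrier of 57.3 kcal/mol in electronic energy at B3LYP-D3/TZVP in the gas phase (above the reactant as the data set optimised it on its own). For the two sides against each other it gives a reaction energy of -1.2 kcal/mol in electronic energy at B3LYP-D3/TZVP in the gas phase (between the molecules of the two sides, each as the data set optimised it on its own). The way back has a reverse barrier of 58.5 kcal/mol in electronic energy at B3LYP-D3/TZVP in the gas phase (above the product as the data set optimised it on its own).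

Finally the verdicts, item by item. On the height: the blind forecast of 47.0 kcal/mol for the barrier in electronic energy at B3LYP-D3/TZVP in the gas phase (above the reactant as the data set optimised it on its own) came out 10.3 kcal/mol too low. On the new bond: the blind forecast of 1.95 Å for C3-N4 at the transition state came out 0.35 Å too long. On the bond that is given up: the forecast of 2.05 Å for C8-C3 came out 0.03 Å too short, which counts as a hit. On where the saddle point lies between the two sides: the blind forecast that the transition state would be central does not hold: the saddle point is late.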